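`C[C:6]1(C)O[CH:7]=[CH:8][C:4]1=O`

Two methyl groups and the ring oxygen sit on C6, a ketone oxygen sits on the neighbouring C4, and the ring oxygen sits on C7 as well, in the reaction `C[C:6]1(C)O[CH:7]=[CH:8][C:4]1=O>>C[C:6]1(C)O[C@@H:7]1[CH:8]=[C:4]=O`. The steps classed with this one are steps that start from one molecule, taken from two public data sets and computed anew; they share one pattern of bonds with it: a carbon-carbon bond forms, a carbon-carbon bond breaks, a carbon-carbon single bond becomes a double bond and a carbon-carbon double bond becomes a single bond. Of a structure only the changing bonds, and which of them have an atom in common, decide on membership; 10 non-hydrogen atoms is the largest member's size.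

The reactant is a five-membered cyclic ketone with one oxygen in its ring. The ring runs from C6 through that oxygen to C7, across a carbon-carbon double bond to C8, on to C4 and back to C6. C7 and C8 carry one hydrogen each. In this step C6-C7 forms and C6-C4 breaks, while C4-C8 rises to a double bond and C7-C8 drops to a single bond. At the saddle point the reacting atoms C6, C7, C8 and C4 form a ring of four atoms. The product is an epoxide with a ketene side chain. Its new three-membered ring is made of C6, the oxygen and C7. C6 bears the two methyl groups, and C7 bears a hydrogen and the side chain. C4 now has two neighbours, C8 and its oxygen, with a double bond to each.

In this class one molecule passes through the saddle point; its barriers here are measured from the minimum at the reactant end of the path, at B3LYP-D3(BJ)/def2-SVP, gas phase, on that level's own geometries and harmonic frequencies. No vibration is ever at rest; what all of them keep at absolute zero is the zero-point energy, and its change enters the barrier. With zero-point energy the barrier of this step reads 82.9 kcal/mol, in electronic energy 86.2 kcal/mol: they differ by the correction, -3.3 kcal/mol. 812 steps counted for the class: a median correction of -2.6 kcal/mol, four in five between -3.5 kcal/mol and -1.4 kcal/mol; this step's correction lies inside that range. The rule to carry over: electronic barrier less 2.6 kcal/mol gives the barrier with zero-point energy, within 1.2 kcal/mol for at least four in five counted steps. Here: 83.6 kcal/mol with the median correction, 82.9 kcal/mol by the calculation: 0.7 kcal/mol apart, inside the margin.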